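The forecaster reasoned from `CC(=O)[CH:9]=[N+:5]=[N-:3].C[C:2](C1CCC1)=[CH2:8]>>CC(=O)[C@@H:9]1[N:5]=[N:3][C@@:2](C)(C2CCC2)[CH2:8]1` that the diazo unit would add across the two alkene carbons and close a ring. As drawn, from left to right, this step is a 1,3-dipolar cycloaddition of a diazo compound to an alkene. Partner A is `CC(=O)[CH:9]=[N+:5]=[N-:3]`, which bears N3, N5 and C9, and partner B is `[CH2:8]=[C:2](C)C1CCC1`, which bears C2 and C8.

I read the drawing before anything else. C9 carries the acetyl group and one hydrogen. N3 is the terminal nitrogen, and N5 sits between N3 and C9. C8 is a methylene end. C2 carries a methyl group and a cyclobutyl ring. Two bonds form: C9-C8 and N3-C2. C9-N5 drops to a single bond, and C8-C2 drops to a single bond. The new ring has five atoms: C9, N5, N3, C2 and C8.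

Now the forecaster's reasoning. The forecaster reasoned that the highest occupied orbital of partner B would be largest on C8. It reasoned that the acetyl group would make partner A the accepting side, with its accepting orbital concentrated on C9, a placement that is probably mistaken, since in a diazo ketone that orbital lies more on the nitrogens. On the forecaster's premise, the main contact should run between C8 and C9. The forecaster expected C9-C8 to be well advanced at the transition state. N3-C2 should lag, since C2 is a fully substituted carbon and should resist the approach of N3. The forecaster assumed that the acetyl activation would be partly offset by that resistance at C2. The forecaster guessed a barrier from that balance, and it guessed a length for each forming bond. The forecaster pictured one bond close and the other still loose, and it concluded that the transition state should be central.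

I turn to the calculation and commit to one item at a time. The saddle point has a single imaginary frequency of 468i cm-1. Along the path the bonds change in one stage. The transition state is s-trans: the carbonyl group on C9 has its oxygen on the side of its bond to C9 away from the double bond C9-N5. Its reacting atoms form a ring of five atoms.

I take the carbon-carbon contact now. The optimised structure has a C9-C8 distance of 2.22 Å at the transition state. The forecast of 2.25 Å for C9-C8 turned out 0.03 Å too long, which counts as a hit. Next I go to the contact at the substituted carbon. Here the computed geometry gives an N3-C2 distance of 2.22 Å. The forecast of 2.55 Å for N3-C2 turned out 0.33 Å too long. I want a yardstick for those distances. The closed ring has a C9-C8 distance of 1.54 Å at the product end of the path and an N3-C2 distance of 1.50 Å.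

Bond orders are my next stop. The charges are IAO charges and the bond orders are of Wiberg's kind, in the IAO basis, at B3LYP-D3(BJ)/def2-SVP. I look at the two forming bonds. The bond order of C9-C8 at the transition state, 0.36, and that of N3-C2, 0.31, are about the same. The multiple bonds of the two partners show a bond order of 1.23 for C9-N5 at the transition state, a bond order of 1.52 for C8-C2 and a bond order of 2.25 for N5-N3. How far has each forming bond come? C9-C8 has covered 37% of the way to its product bond order, and N3-C2 has covered 33% of the way to its product bond order. The two forming bonds have made 35% of their change in bond order on average. On where the saddle point sits along the path, the blind forecast that the transition state would be central does not hold: the transition state is early.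

I check the balance between the forming bonds next. At the transition state, C9-C8 and N3-C2 are about equally far along. The same structure carries a synchronicity of 0.94 at the transition state. Now the motion at the saddle point. C9-C8 makes up 62% of the stretching of the two forming bonds in the imaginary mode. N3-C2 makes up 38% of the stretching of the two forming bonds in the imaginary mode.

Now the energy. What follows is electronic energy at ωB97M-V/def2-TZVP on geometries from B3LYP-D3(BJ)/def2-SVP in the gas phase, with each barrier counted from the complex of the two partners, wherever nothing else is named. I begin with what each partner pays to reach its saddle-point shape. The electronic distortion energy of partner A at B3LYP-D3(BJ)/def2-SVP in the gas phase, 24.0 kcal/mol, is larger than that of partner B, 8.8 kcal/mol. Against those costs stands an electronic interaction energy of -17.4 kcal/mol between the two distorted partners at the transition state at B3LYP-D3(BJ)/def2-SVP in the gas phase. The whole step then carries a -28.8 kcal/mol reaction energy at ωB97M-V/def2-TZVP//B3LYP-D3(BJ)/def2-SVP in the gas phase, in electronic energy, between the minima at the two ends of the path. I finish with the climb, level by level. The barrier in electronic energy above the complex of the two partners in the gas phase, always with the saddle point and the minima on both sides as optimised at B3LYP-D3(BJ)/def2-SVP, comes to 21.2 kcal/mol at B3LYP-D3(BJ)/def2-SVP, 25.7 kcal/mol at M06-2X/def2-TZVP, 21.6 kcal/mol at PBE0-D3(BJ)/def2-TZVP, 24.5 kcal/mol at ωB97X-D/6-311+G(d,p) and 23.9 kcal/mol at ωB97M-V/def2-TZVP. The blind forecast of 20.0 kcal/mol for the barrier in electronic energy above the complex of the two partners at ωB97M-V/def2-TZVP//B3LYP-D3(BJ)/def2-SVP in the gas phase turned out 3.9 kcal/mol too low.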